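Which groups sit on the reacting atoms here? You can read them straight off the drawing: `O=[C:9]1[CH2:8]/[C:4](=C\c2ccoc2)[O:3]1>>O=[C:9]=[O:3].C(c1ccoc1)=[C:4]=[CH2:8]`. As drawn, from left to right, this step is a loss of carbon dioxide from a 4-alkylidene beta-lactone to an allene. Take the left side, `O=[C:9]1[CH2:8]/[C:4](=C\c2ccoc2)[O:3]1`, which has a four-membered ring. Its members are C9, C8, C4 and O3. C9 carries a carbonyl oxygen outside the ring and is bonded to O3. C8 is a methylene group with two hydrogens, lying between C9 and C4. C4 carries O3 and a double bond out of the ring to a carbon with one hydrogen, and that carbon bears a furan ring, attached at a carbon once removed from the furan oxygen. Which bonds must break? Two of them: C8-C9 and O3-C4. What is new on the right? C9-O3 rises to a double bond. C8-C4 rises to a double bond. You now have carbon dioxide, `O=[C:9]=[O:3]`, with C9 between two doubly bonded oxygens, and the allene `[CH2:8]=[C:4]=Cc1ccoc1`, whose C4 bears two double bonds and whose C8 is a methylene end. Counted from the reactant at its lowest located minimum: electronic energies, gas phase, geometries from B3LYP-D3(BJ)/def2-SVP throughout. Between B3LYP/def2-SVP and B3LYP-D3(BJ)/def2-SVP this step's barrier moves by -0.2 kcal/mol: from 49.0 kcal/mol to 48.8 kcal/mol. Eight of ten of the 60 steps of its class computed alike show a move between -1.4 kcal/mol and -0.4 kcal/mol, with a median of -0.8 kcal/mol: this step lies over the upper end of that span. Add the class's median to a barrier at B3LYP/def2-SVP: in eight of ten or more of these steps the sum lay within 0.6 kcal/mol of the barrier at B3LYP-D3(BJ)/def2-SVP; on a next step of the class allow for as much. This step's own barriers, 49.0 kcal/mol at B3LYP/def2-SVP and 48.8 kcal/mol at B3LYP-D3(BJ)/def2-SVP, differ by 0.2 kcal/mol; the class's median added gives a sum of 48.2 kcal/mol, 0.6 kcal/mol away: within the allowance; here the barrier at B3LYP/def2-SVP taken as it is lies nearer than the sum; the allowance is the longer of the span's two sides from the median, so a step beyond the end nearer the median can still lie within the allowance. The 60 steps counted include this step.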